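Which groups sit on the atoms that react in `CC(C)C[C:3]([CH2:4][B:7](C)C)=[O:9]>>CC(C)C[C:3](=[CH2:4])[O:9][B:7](C)C`? C3 is a carbonyl carbon: it carries O9 by a double bond, an isobutyl group on one side and the methylene carbon C4 on the other. C4 carries two hydrogens and B7, and B7 carries two methyl groups besides C4. As drawn, from left to right, this step is a 1,3-shift of boron from carbon to oxygen in an alpha-boryl ketone.

How are the reacting atoms linked on the left of the arrow? They form an open chain of four, running B7, C4, C3, O9, with boron at one end and oxygen at the other. O9 is bonded to C3 alone, and B7 and O9 share no bond.

Which bonds change, and what does each atom bear on the right? B7-O9 forms and B7-C4 breaks, so boron now stands on oxygen. C4-C3 rises to a double bond, and C4 is now a terminal methylene end. C3-O9 drops to a single bond, so O9 now links C3 to B7, and C3 bears C4, O9 and the isobutyl group.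

What stays as it was? The two methyl groups remain on B7, the isobutyl group remains on C3, and the two hydrogens remain on C4. No hydrogen changes its place. Boron has three neighbours on each side of the arrow, and neither structure as drawn has a ring or a formal charge.

Gas phase, electronic energies, barriers from the reactant at its lowest located minimum; the geometries come from B3LYP-D3(BJ)/def2-SVP. This step's barrier is 9.9 kcal/mol at B3LYP/def2-SVP and 10.9 kcal/mol at B3LYP-D3(BJ)/def2-SVP: it moves by +1.0 kcal/mol. Eight of ten of the 41 steps of its class computed alike show a move between +0.1 kcal/mol and +1.4 kcal/mol, with a median of +0.9 kcal/mol: this step lies inside that span. The barrier at B3LYP/def2-SVP with the class's median added came within 0.8 kcal/mol of the barrier at B3LYP-D3(BJ)/def2-SVP in eight of ten or more of these steps: allow for as much on a next step of the class. This step's own sum, 10.8 kcal/mol, misses its barrier at B3LYP-D3(BJ)/def2-SVP by 0.1 kcal/mol: within the allowance; with nothing added the two barriers lie 1.0 kcal/mol apart; this step is one of the 41 steps counted.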